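`C1CC1[c:11]1[n:2][n:10][cH:8][n:5][n:9]1.[CH:4]#[CH:6]`

C8-C4 and C11-C6 are the two bonds to be made in `C1CC1[c:11]1[n:2][n:10][cH:8][n:5][n:9]1.[CH:4]#[CH:6]>>C1CC1[C@@:11]12[N:2]=[N:10][C@@H:8]([N:5]=[N:9]1)[CH:4]=[CH:6]2`, and the drawing shows no bond that breaks. As drawn, from left to right, this step is a Diels-Alder reaction of an azine with an alkyne.

The ring of `[cH:8]1[n:10][n:2][c:11](C2CC2)[n:9][n:5]1` is six-membered, with four nitrogens and two carbons. Going round it, C11 is bonded to N2 and N9, C8 is bonded to N10 and N5, and the nitrogens stand in two pairs, N2 with N10 and N5 with N9. C11 carries the cyclopropyl group and C8 carries a hydrogen. The partner `[CH:4]#[CH:6]` is two carbons, C4 and C6, each with one hydrogen, joined by a triple bond.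

In `[CH:4]1=[CH:6][C@:11]2(C3CC3)[N:2]=[N:10][C@H:8]1[N:5]=[N:9]2`, C8 and C11 are the two bridgeheads, and three bridges link them: N10 and N2, N5 and N9, C4 and C6. C8 has four single bonds, to its hydrogen, N5, N10 and C4. C11 has four as well, to the cyclopropyl group, N2, N9 and C6. So each of C8-N5, C8-N10, N2-C11 and N9-C11 drops to a single bond, while N10-N2 and N5-N9 each rises to a double bond. C4-C6 is drawn triple in the one partner and double in the bicycle.

What the drawing leaves open is energy and place: how high the barrier is, where on the path the transition state lies, and how far the new bonds have changed there. Unless the sentence names something else, read every energy as electronic energy at B3LYP-D3(BJ)/def2-SVP in the gas phase and every barrier as measured from the complex of the two partners. The bond orders are of Wiberg's kind, in the IAO basis.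

How far apart do C8 and C4, and C11 and C6, stand at a point on the climb? 24% into the stretch of the path in which the bonds change, the electronic energy at B3LYP-D3(BJ)/def2-SVP in the gas phase stands at 15.7 kcal/mol above the complex of the two partners; C8-C4 is 2.33 Å long (bond order 0.15), C11-C6 is 2.38 Å long (0.14).

How high is the barrier of this step? In the calculation the climb comes out as a 19.5 kcal/mol barrier above the complex of the two partners, in electronic energy at B3LYP-D3(BJ)/def2-SVP in the gas phase. Beside it stands a 21.8 kcal/mol barrier above the complex of the two partners, in electronic energy at ωB97M-V/def2-TZVP//B3LYP-D3(BJ)/def2-SVP in the gas phase.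

Where does the transition state lie? The transition state lies at 43% of the stretch of the path in which the bonds change.

How far have the two new bonds changed at that point? At the transition state the two forming bonds stand, on average, at 32% of their change in bond order; under 40% counts as early and over 60% as late, so it is early; the per cent of the stretch measures something else, the place on the way.

What do C8-C4 and C11-C6 look like beyond the transition state? 98% into the stretch of the path in which the bonds change, the electronic energy at B3LYP-D3(BJ)/def2-SVP in the gas phase stands at 29.0 kcal/mol below the complex of the two partners; C8-C4 is 1.54 Å long (bond order 0.99), C11-C6 is 1.60 Å long (0.95). From the point at 98% of that stretch the energy has 5.1 kcal/mol yet to fall to the minimum at the product end of the path. The step comes with a reaction energy of -34.1 kcal/mol between the minima at the two ends of the path, in electronic energy at B3LYP-D3(BJ)/def2-SVP in the gas phase.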